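Which bonds change in the step `C[C:9]1(C)[CH:2]=[CH:5][C:8](c2ccccc2F)=[CH:1][S:7]1>>C[C:9](C)=[CH:2]/[CH:5]=[C:8](/c1ccccc1F)[CH:1]=[S:7]`, and what does the calculation give for it?

Two methyl groups sit on C9, the saturated ring carbon bound to sulfur, and an ortho-fluorophenyl group sits on C8, while C1, the other ring carbon bound to sulfur, carries one hydrogen. The molecule on the left is a six-membered ring of S7, C9, C2, C5, C8 and C1, with double bonds drawn at C2-C5 and C8-C1. The molecule on the right is an open chain of the same atoms, with C9 at one end and S7 at the other. As drawn, from left to right, this step is a six-electron ring opening of a 2H-thiopyran, in which the bond from sulfur to the saturated ring carbon breaks, to an open-chain thiocarbonyl compound with a cis middle double bond.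

S7-C9 breaks, which opens the ring. S7-C1 rises to a double bond, and S7 becomes the terminal sulfur of a thiocarbonyl group at C1. At the far end of the chain, C9-C2 rises to a double bond, and C9, saturated on the left, becomes a double-bond carbon bearing both methyl groups. C2-C5 drops to a single bond. C5-C8 rises to a double bond, and C8-C1 drops to a single bond. In the product as drawn, C2 and C1 stand cis across C5-C8, with the fluorophenyl group on C8 trans to C2.

For both reaction energies the reactant side's energy is taken off the product side's: a difference between the reactant and the product, each at its lowest located minimum; in this class one molecule becomes another; the geometries, the harmonic frequencies and the energies all come from one level, B3LYP-D3(BJ)/def2-SVP in the gas phase; 298.15 K, every species an ideal gas at 1 atm. For this step the calculation gives a reaction energy of 13.5 kcal/mol in electronic energy and of 10.2 kcal/mol in free energy: its correction is -3.3 kcal/mol. Of this correction -0.3 kcal/mol is zero-point energy and thermal enthalpy and -3.0 kcal/mol the entropy term. Class aside, over 14,077 computed steps in which one molecule becomes another, none larger than 26 non-hydrogen atoms, 0.0 kcal/mol is the median correction, and from -1.7 kcal/mol to +2.8 kcal/mol lie four in five; a step of an unknown class can go by its electronic reaction energy alone, give or take 2.8 kcal/mol. Within the class, over 290 counted steps, the correction has its median at -2.8 kcal/mol; -3.5 kcal/mol to -2.0 kcal/mol holds four of five; the step told here stands inside that range. To estimate the reaction energy in free energy of a further step of this class, take 2.8 kcal/mol off its electronic reaction energy and allow 0.8 kcal/mol, that range's farthest reach from its median; a margin here is on the correction alone, not on the reaction energy's own accuracy. Worked on this step, the rule by the count of molecules keeps 13.5 kcal/mol; computed: 10.2 kcal/mol; 3.3 kcal/mol apart, outside the count's margin of 2.8 kcal/mol. The class's rule on this step: 13.5 kcal/mol less 2.8 kcal/mol gives 10.7 kcal/mol, 0.5 kcal/mol from the computed 10.2 kcal/mol, inside the class's margin of 0.8 kcal/mol; here the class's rule comes nearer.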